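On seeing `CCC(=O)[C@@H:5]([O:3][CH:6]=[CH2:4])[CH:8]=[CH2:1]` and its product `CCC(=O)/[CH:5]=[CH:8]/[CH2:1][CH2:4][CH:6]=[O:3]`, the forecaster thought of a sigmatropic shift of an allyl vinyl ether that would pass through a cyclic transition state. The drawn structures show what has to happen. O3 links C5 to the vinyl group made of C6 and C4, and C5 also bears the vinyl group made of C8 and C1 as well as the ketone carbonyl. O3-C5 breaks. C4-C1 forms. C6-O3 rises to a double bond and becomes the aldehyde of the product, C5-C8 rises to a double bond next to the ketone, C4-C6 drops to a single bond, and C8-C1 drops to a single bond. The reacting atoms form a ring of six atoms at the transition state, in a chair shape, with the ketone carbonyl s-cis to the developing C5-C8 double bond.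

The forecaster reasoned that the acyl group on C5 would be the substituent that matters, since C5 is the carbon whose bond to oxygen is severed. It reasoned that a carbonyl there would do nothing for a cationic centre but would stabilise a radical-like, partly rehybridised carbon. The forecaster argued further that the nascent C5-C8 double bond would already be conjugated with the ketone at the transition state, and that the s-cis arrangement would keep this conjugation available. The barrier was therefore expected to lie somewhat below the value that the forecaster assumed for the unsubstituted parent. For the geometry, the forecaster pictured a long forming carbon-carbon contact and a stretched carbon-oxygen bond, because the acyl group should encourage loosening at C5. The forecaster judged that each of the two bonds would be roughly midway through its change, so that the transition state would be central.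

The geometry comes first. The breaking bond starts from an O3-C5 distance of 1.42 Å at the reactant end of the path, and the optimised saddle point has an O3-C5 distance of 1.94 Å at the transition state. For this bond, the forecast of 2.00 Å for O3-C5 came out 0.06 Å too long, which counts as a hit. The forming bond ends as a C4-C1 distance of 1.54 Å at the product end of the path, and on the way there the saddle point shows a C4-C1 distance of 2.50 Å at the transition state. The forecast of 2.25 Å for C4-C1 came out 0.25 Å too short.

How far have the two bonds come at that point? A convention is needed here: bond orders are Wiberg bond orders in the IAO basis and charges are IAO charges, at B3LYP-D3(BJ)/def2-SVP. In the calculation O3-C5 stands at 54% of its change in bond order at the transition state, while C4-C1 stands at 24% of its change in bond order. The four bonds of the ring that only change their order stand at a C6-O3 bond order of 1.35, a C5-C8 bond order of 1.32 and a C4-C6 bond order of 1.57, with a C8-C1 bond order of 1.62. For the forming and the breaking bond, on average the two forming and breaking bonds stand at 39% of their change in bond order. As to where the saddle point lies on the path, the blind forecast that the transition state would be central does not hold: this is an early transition state.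

The remaining question is the height of the saddle point. For what comes next, energies are given in electronic energy with zero-point energy at ωB97M-V/def2-TZVP//B3LYP-D3(BJ)/def2-SVP in the gas phase, unless something else is named, and a barrier is counted from the reactant at its lowest located minimum. The product side is described by a reaction energy in electronic energy with zero-point energy between the separate, relaxed molecules of the two sides at ωB97M-V/def2-TZVP//B3LYP-D3(BJ)/def2-SVP in the gas phase that comes to -19.1 kcal/mol. The functional and the basis set matter for the climb: the barrier in electronic energy with zero-point energy above the reactant at its lowest located minimum in the gas phase, always with the saddle point and the minima on both sides as optimised at B3LYP-D3(BJ)/def2-SVP, comes to 24.6 kcal/mol at B3LYP-D3(BJ)/def2-SVP, 23.5 kcal/mol at B3LYP-D3(BJ)/def2-TZVP, 28.0 kcal/mol at PBE0-D3(BJ)/def2-SVP, 32.2 kcal/mol at ωB97X-D/def2-SVP and 31.4 kcal/mol at ωB97M-V/def2-TZVP. On the height of the climb, the blind forecast of 27.0 kcal/mol for the barrier in electronic energy with zero-point energy above the reactant at its lowest located minimum at ωB97M-V/def2-TZVP//B3LYP-D3(BJ)/def2-SVP in the gas phase came out 4.4 kcal/mol too low.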